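Read as drawn, the allylboronate `CO[B:5](OC)[CH2:8][CH:4]=[CH2:6]` carries two methoxy groups on B5, and the same boron holds the methylene carbon C8. C8 is joined to C4, and C4 is double-bonded to the terminal methylene carbon C6. The aldehyde `CC[CH:2]=[O:1]` has an ethyl group and a hydrogen on the carbonyl carbon C2, which is double-bonded to O1. In the product `CC[C@H:2]([CH2:6][CH:4]=[CH2:8])[O:1][B:5](OC)OC` the oxygen O1 sits on boron, C2 has become a stereocentre bearing the ethyl group, and the allyl unit is attached through C6, so the double bond now lies on the other side of C4.

The bookkeeping of the whole step, `CO[B:5](OC)[CH2:8][CH:4]=[CH2:6].CC[CH:2]=[O:1]>>CC[C@H:2]([CH2:6][CH:4]=[CH2:8])[O:1][B:5](OC)OC`, is then plain. C6-C2 forms and B5-O1 forms, while C8-B5 breaks. C4-C8 rises to a double bond, C6-C4 drops to a single bond, and O1-C2 drops to a single bond. The reacting atoms form a ring of six atoms at the transition state, and the optimised structure has it as a boat.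

Three questions remain open once the drawn structures have been read. Where along the path does the transition state lie? How high is it? And how do the making of the carbon-carbon bond and the loss of the carbon-boron bond stand to one another along the path?

Two conventions are needed for what comes next. On the measure of bonding, bond orders are Wiberg bond orders in the IAO basis. On the energies, what follows is electronic energy at B3LYP-D3(BJ)/def2-SVP in the gas phase wherever nothing else is named, with each barrier counted from the complex of the two partners.

The place to begin is the reactant end of the path, where the things to look at are the distance from the carbonyl oxygen to boron, the gap between the two carbons that are to be joined, and the state of the bond from boron to its methylene carbon. In the calculation, 2% into the stretch of the path in which the bonds change, the electronic energy at B3LYP-D3(BJ)/def2-SVP in the gas phase stands at 7.0 kcal/mol above the complex of the two partners; C6-C2 is 3.04 Å long (bond order 0.02), B5-O1 is 2.22 Å long (0.16), C8-B5 is 1.61 Å long (0.91).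

Next comes the top of the profile. As to its position, the transition state comes at 59% of the stretch of the path in which the bonds change. The path's own profile shows a barrier in electronic energy above the complex of the two partners at B3LYP-D3(BJ)/def2-SVP in the gas phase that comes to 14.5 kcal/mol. A single-point energy on the same geometries yields a barrier in electronic energy above the complex of the two partners at ωB97M-V/def2-TZVP//B3LYP-D3(BJ)/def2-SVP in the gas phase that comes to 17.6 kcal/mol.

The question of sequence concerns the new carbon-carbon bond and the departing carbon-boron bond. On this point the computed bond orders say that along the path C6-C2 and C8-B5 change together.

What is left is the product end, where the same three contacts are to be read again, now with attention to the boron-oxygen distance and to the separation of boron from the carbon it once held. Here 97% into the stretch of the path in which the bonds change, the electronic energy at B3LYP-D3(BJ)/def2-SVP in the gas phase stands at 16.3 kcal/mol below the complex of the two partners; C6-C2 is 1.60 Å long (bond order 0.93), B5-O1 is 1.38 Å long (1.07), C8-B5 is 2.36 Å long (0.10).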